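Let us begin with what the forecaster could see: the structures, the bonds that change, the level, the medium and the question asked. What it could not see is any number of the calculation. On the board we have `C[Si](C)(C)[N:9]=[N+:5]=[N-:6].C[C:1]#[C:8]c1ccco1>>C[Si](C)(C)[n:9]1[n:5][n:6][c:1](C)[c:8]1-c1ccco1`. The step drawn here, read from left to right, is a 1,3-dipolar cycloaddition of an azide to an alkyne. Partner A is `C[Si](C)(C)[N:9]=[N+:5]=[N-:6]`, which bears N5, N6 and N9, and partner B is `C[C:1]#[C:8]c1ccco1`, which bears C1 and C8. N9 carries the trimethylsilyl group and N6 is the free end of the azide, while C8 carries the furan ring and C1 the methyl group. Two bonds form, N9-C8 and N6-C1, and a ring of five atoms closes.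

The forecaster mistook N6 for the nucleophilic end of the azide and N9 for its electrophilic end, whereas in an azide the substituted nitrogen is the nucleophilic end and the free end is the electrophilic one. It reasoned that the furan ring on C8 would act as a donor and make C1 the electron-rich carbon. From its mistaken picture of the azide, the forecaster judged that the pairing of N6 with C1 and of N9 with C8 would be electronically poor. It expected the trimethylsilyl group on N9 to have to approach the furan-bearing carbon C8. On its reasoning, both effects should raise the barrier above that of a plain azide and alkyne pair. The forecaster expected N6-C1 to be the shorter forming bond at the transition state, and it expected N9-C8 to stay longer for the same two reasons. The forecaster reasoned that the alkyne would be unactivated and the reaction moderately exothermic, and it concluded that the transition state would be central.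

Now we open the calculation and go to the saddle point, which comes with a single imaginary frequency of 438i cm-1. The path has a single stage. The optimised structure has an N9-C8 distance of 2.21 Å at the transition state. The forecast of 2.35 Å for N9-C8 turned out 0.14 Å too long, which counts as a hit. On the other side of the forming ring stands an N6-C1 distance of 2.10 Å. The forecast of 2.20 Å for N6-C1 turned out 0.10 Å too long, which counts as a hit.

Before any energy goes on the board, we fix the convention: unless the sentence names something else, read every energy as electronic energy at ωB97M-V/def2-TZVP on geometries from B3LYP-D3(BJ)/def2-SVP in the gas phase and every barrier as measured from the separated molecules. Which frontier pairing lies closer? The gap from the HOMO of partner B to the LUMO of partner A at B3LYP-D3(BJ)/def2-SVP, 5.8 eV, is smaller than the gap from the HOMO of partner A to the LUMO of partner B at B3LYP-D3(BJ)/def2-SVP, 6.5 eV. And what does it cost to bend the two partners into this geometry? The electronic distortion energy of partner A at B3LYP-D3(BJ)/def2-SVP in the gas phase, 21.3 kcal/mol, is larger than that of partner B, 11.7 kcal/mol. The 21.3 kcal/mol of electronic energy to distort partner A, the 11.7 kcal/mol of electronic energy to distort partner B and the electronic interaction energy of -17.5 kcal/mol between them add up to the barrier of 15.5 kcal/mol in electronic energy above the separated molecules at B3LYP-D3(BJ)/def2-SVP in the gas phase. For the climb itself the calculation arrives at a 21.5 kcal/mol barrier in electronic energy above the separated molecules at ωB97M-V/def2-TZVP//B3LYP-D3(BJ)/def2-SVP in the gas phase. The blind forecast of 27.0 kcal/mol for the barrier in electronic energy above the separated molecules at ωB97M-V/def2-TZVP//B3LYP-D3(BJ)/def2-SVP in the gas phase turned out 5.5 kcal/mol too high. Across the whole step we write down a reaction energy of -66.2 kcal/mol in electronic energy between the separate, relaxed molecules of the two sides at ωB97M-V/def2-TZVP//B3LYP-D3(BJ)/def2-SVP in the gas phase.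

How far have the bonds come at the saddle point? We need one more convention: the charges are IAO charges and the bond orders are of Wiberg's kind, in the IAO basis, at B3LYP-D3(BJ)/def2-SVP. The computed structure has N9-C8 with a bond order of 0.27 at the transition state and N6-C1 with a bond order of 0.34. Around them stand N9-N5 with a bond order of 1.52, N5-N6 with a bond order of 2.06 and C8-C1 with a bond order of 2.37. On average the two forming bonds stand at 24% of their change in bond order. N6-C1 and N9-C8 are about equally far along at the transition state, with a synchronicity of 0.94 at the transition state. The blind forecast that the transition state would be central does not hold: the transition state is early.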